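`C1CC1/[CH:4]=[CH:2]/[CH:3]=[CH2:6].O=C[C:8](Cl)=[CH2:1]`

Change the group on C4 of a diene, and which other computed quantity moves along with the barrier? You need a reaction on the board before you can answer that, so here is the cyclopropyl member as drawn: `C1CC1/[CH:4]=[CH:2]/[CH:3]=[CH2:6].O=C[C:8](Cl)=[CH2:1]>>O=C[C@:8]1(Cl)[C@H:4](C2CC2)[CH:2]=[CH:3][CH2:6][CH2:1]1`.

Let us read it atom by atom. The diene has its double bonds between C4 and C2 and between C3 and C6, with a single bond joining C2 to C3. The dienophile is `[CH2:1]=[C:8](Cl)C=O`, and all four members share it. Its double bond runs between C1 and C8, and C8 also carries a chlorine atom and a formyl group.

What has to happen? Two bonds form, C6-C1 and C4-C8, and no bond is drawn as breaking. Look at the drawn bonds that change their type: C1-C8 drops to a single bond, C2-C4 drops to a single bond, C6-C3 drops to a single bond, and C3-C2 rises to a double bond. Now follow the atoms around the product, `O=C[C@:8]1(Cl)[C@H:4](C2CC2)[CH:2]=[CH:3][CH2:6][CH2:1]1`. You go from C8 to C4, on to C2, C3 and C6, then to C1 and back to C8, which gives a ring of six atoms. All four members build this ring. The carbon C8 ends up bonded to chlorine, the formyl carbon, C1 and C4.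

So what differs from member to member? Just the group on C4, and here are the four dienes: `[CH2:6]=[CH:3]/[CH:2]=[CH:4]/C1CC1` with the cyclopropyl group, `[CH2:6]=[CH:3]/[CH:2]=[CH:4]/c1ccco1` with the 2-furyl group, `[CH2:6]=[CH:3]/[CH:2]=[CH:4]/COC` with the methoxymethyl group, and `[CH2:6]=[CH:3]/[CH:2]=[CH:4]/OC(C)=O` with the acetoxy group. Notice where that group sits. C4 is a terminal carbon of the diene and one of the two atoms of the bond to C8, the carbon with the chlorine and the formyl group.

How would you sort these four? Try the atom bonded directly to C4. In the cyclopropyl member it is a carbon of a three-membered ring. In the 2-furyl member it is a carbon of a five-membered ring that contains one oxygen. In the methoxymethyl member it is a methylene carbon, and the oxygen comes one atom along the chain. In the acetoxy member the oxygen itself is bonded to C4. That gives you two pairs: cyclopropyl and 2-furyl reach C4 through a ring atom, while methoxymethyl and acetoxy reach it through an open chain. It also sets the acetoxy member apart as the one with oxygen on C4.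

How high is the climb? Here is the convention for every energy that comes: unless the sentence names something else, read every energy as electronic energy at ωB97M-V/def2-TZVP on geometries from B3LYP-D3(BJ)/def2-SVP in the gas phase and every barrier as measured from the separated molecules. Take the two ring groups side by side, and the barrier in electronic energy above the separated molecules at ωB97M-V/def2-TZVP//B3LYP-D3(BJ)/def2-SVP in the gas phase for the cyclopropyl member, 13.3 kcal/mol, and that for the 2-furyl member, 12.6 kcal/mol, are about the same. For the two open-chain groups, the barrier in electronic energy above the separated molecules at ωB97M-V/def2-TZVP//B3LYP-D3(BJ)/def2-SVP in the gas phase for the methoxymethyl member, 14.9 kcal/mol, and that for the acetoxy member, 14.1 kcal/mol, are about the same. Over all four, the calculation finds a range of 2.3 kcal/mol between the lowest and the highest value of the barrier in electronic energy above the separated molecules at ωB97M-V/def2-TZVP//B3LYP-D3(BJ)/def2-SVP in the gas phase in the series.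

Now go to the saddle point itself, and one more convention applies: the charges are IAO charges and the bond orders are of Wiberg's kind, in the IAO basis, at B3LYP-D3(BJ)/def2-SVP. Where on the path does it stand? The transition state is early in all four members.

Which of the two new bonds has come further? C6-C1 is further along than C4-C8 at the transition state of the cyclopropyl member, and C6-C1 is further along than C4-C8 at the transition state of the 2-furyl member. Ask it again for the open-chain groups: at the transition state of the methoxymethyl member, C6-C1 is further along than C4-C8, and C6-C1 is further along than C4-C8 at the transition state of the acetoxy member. For two of the members, the optimised structures have C6-C1 at 1.98 Å at the transition state of the cyclopropyl member and C6-C1 at 2.02 Å at the transition state of the acetoxy member.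

And what about the other new bond, the one at the carbon bearing the group? In rising order of the length of C4-C8 at the transition state: the methoxymethyl member, 2.71 Å, and the acetoxy member, 2.72 Å, about the same; the 2-furyl member, 2.81 Å; the cyclopropyl member, 2.86 Å.

Does the C4-C8 distance at the transition state go along with the barrier?

Among the four members, in every pair that differs in both, the lower barrier in electronic energy above the separated molecules at ωB97M-V/def2-TZVP//B3LYP-D3(BJ)/def2-SVP in the gas phase goes with the longer C4-C8 distance at the transition state.

Next, look at the atom that carries the varied group. In rising order of the charge on C4 at the transition state: the 2-furyl member, -0.13 e; the methoxymethyl member, -0.10 e, and the cyclopropyl member, -0.08 e, about the same; the acetoxy member, 0.09 e.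

Now the reaction energies. Set the four products against their starting molecules, and you get this order: in rising order of the reaction energy in electronic energy between the separate, relaxed molecules of the two sides at ωB97M-V/def2-TZVP//B3LYP-D3(BJ)/def2-SVP in the gas phase: the methoxymethyl member, -49.4 kcal/mol; the acetoxy member, -46.6 kcal/mol, and the cyclopropyl member, -46.4 kcal/mol, about the same; the 2-furyl member, -43.1 kcal/mol.

Does the reaction energy go along with the barrier here?

Among the four members, in every pair that differs in both, the lower barrier in electronic energy above the separated molecules at ωB97M-V/def2-TZVP//B3LYP-D3(BJ)/def2-SVP in the gas phase goes with the higher reaction energy between the separate, relaxed molecules of the two sides.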